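On the imine `FC(F)(F)[N:8]=[CH2:7]` a trifluoromethyl group sits on N8, and the other atom of the double bond, C7, is a methylene end with two hydrogens. The nitrile ylide `[CH:4]#[N+:2][CH2-:6]` carries hydrogens alone at its reacting carbons: one on C4, two on C6. The product is `FC(F)(F)[N:8]1[CH2:6][N:2]=[CH:4][CH2:7]1`. The step drawn here, read from left to right, is a 1,3-dipolar cycloaddition of a nitrile ylide to an imine.

C4 is triple-bonded to N2, which bears the formal plus charge, and C6 bears the formal minus charge. On the product side C4-C7 is a new bond, and C6-N8 is a new bond. The C7-N8 double bond of the imine drops to a single bond. The ylide's triple bond is gone, and a carbon-nitrogen double bond stands in the product between the same two atoms. The product is a five-membered ring with two nitrogens and no formal charges. In it, C6 is a methylene carbon between the two nitrogens, and C7 is a methylene carbon joined to N8 and to the doubly bonded ring carbon.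

Only the level of the energy changes: the geometries are those of B3LYP-D3(BJ)/def2-SVP; all energies are electronic energies in the gas phase; reaction energies are differences between the separate, relaxed molecules of the two sides. From B3LYP/def2-SVP to B3LYP-D3(BJ)/def2-SVP this step's reaction energy goes from -63.9 kcal/mol to -68.9 kcal/mol; that is a shift of -5.0 kcal/mol. In this class, with 45 steps counted, the same change of level shifts the reaction energy by -6.8 kcal/mol in the median, by -8.8 kcal/mol to -5.6 kcal/mol in eight of ten; this step is among those counted and lies over that span. On a further step of the class, the class's rule gives its reaction energy at B3LYP-D3(BJ)/def2-SVP as the one at B3LYP/def2-SVP less 6.8 kcal/mol, give or take 2.0 kcal/mol, that span's farthest reach from its median; the margin tells how well the one level can stand in for the other in this class, not how accurate either is. On this step: -63.9 kcal/mol less 6.8 kcal/mol gives -70.7 kcal/mol, against -68.9 kcal/mol at B3LYP-D3(BJ)/def2-SVP, a gap of 1.8 kcal/mol, inside the margin; since the margin is the span's longer side, a step beyond the end nearer the median can still lie inside it.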